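`[CH2:6]=[S+:2][O-:8].C[C:5](C)=[CH:9]c1cccnc1>>C[C:5]1(C)[O:8][S:2][CH2:6][C@@H:9]1c1cccnc1`

`[CH2:6]=[S+:2][O-:8].C[C:5](C)=[CH:9]C=O>>C[C:5]1(C)[O:8][S:2][CH2:6][C@@H:9]1C=O`

As drawn, from left to right, either reaction is a 1,3-dipolar cycloaddition of a sulfine (a thiocarbonyl oxide) to an alkene.

Both reactions start from the same sulfine, `[CH2:6]=[S+:2][O-:8]`, in which the methylene carbon C6 is doubly bonded to S2, and S2, with a formal positive charge, carries O8, with a formal negative charge. The alkenes also share one end: C5 bears two methyl groups and is doubly bonded to C9, which bears one hydrogen. In the 3-pyridyl member and the formyl member alike, two new bonds form: C6-C9 joins the methylene carbon to C9, and O8-C5 joins the sulfine oxygen to the carbon with the two methyl groups. No bond is drawn as breaking; C6-S2 drops to a single bond, and C9-C5 drops to a single bond. The group that is changed stands on C9, an atom that gains a bond. In the 3-pyridyl member it is a pyridine ring, joined through the ring carbon meta to its nitrogen; in the formyl member it is an aldehyde group, joined through its carbonyl carbon. Each product is a ring of five atoms, C5, O8, S2, C6 and C9, with neutral sulfur between O8 and C6, the two methyl groups on C5, and the changed group on the stereocentre C9.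

Gaps of 1.0 kcal/mol or less are left uncalled; both members' barriers are counted from the separated molecules; all barriers here are electronic energies in the gas phase; the geometries come from B3LYP-D3(BJ)/def2-SVP for both levels. At B3LYP-D3(BJ)/def2-SVP, the 3-pyridyl member has a barrier of 7.4 kcal/mol and the formyl member one of 6.4 kcal/mol; at 1.0 kcal/mol apart the two are too close to call. The barriers at B3LYP-D3(BJ)/def2-TZVP are 15.5 kcal/mol for the 3-pyridyl member and 14.3 kcal/mol for the formyl member, a gap of 1.2 kcal/mol with the formyl member as the lower. Going from B3LYP-D3(BJ)/def2-SVP to B3LYP-D3(BJ)/def2-TZVP, the barrier of the 3-pyridyl member moves by +8.1 kcal/mol, that of the formyl member by +7.9 kcal/mol; the formyl member's barrier less the 3-pyridyl member's makes a gap of -1.0 kcal/mol before the change and of -1.2 kcal/mol after, a move of 0.2 kcal/mol. With 436 pairs of 356 reactions of this class counted, a single barrier moves by a median of 9.1 kcal/mol, the gap of a pair by a median of 0.9 kcal/mol, signs left aside; eight of ten gaps keep within 1.5 kcal/mol; where the gap is called at B3LYP-D3(BJ)/def2-SVP, in 297 pairs, the order holds at B3LYP-D3(BJ)/def2-TZVP in 243, turns in none and is too close to call in 54; this pair is one of those counted. As for a further pair of this class, the gap at B3LYP-D3(BJ)/def2-SVP carries over to B3LYP-D3(BJ)/def2-TZVP as it is, within 1.5 kcal/mol in eight cases of ten; a single barrier is another matter: its median move, 9.1 kcal/mol, is at least twice the gap's, 0.9 kcal/mol; how true either level is lies outside these numbers. Here the gap moves by 0.2 kcal/mol and so lies within the 1.5 kcal/mol that eight of ten keep; at B3LYP-D3(BJ)/def2-SVP the two are too close to call; at B3LYP-D3(BJ)/def2-TZVP the formyl member has the lower barrier.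

How often such an estimate holds was counted on some computed cases of the class; for further cases it may hold less often.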